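Let us look at what sits on the reacting atoms in `C[Si](C)(C)[c:4]1[cH:2][cH:1]oc(=O)[cH:5]1.Br[C:9]#[CH:7]>>C[Si](C)(C)[C:4]1=[CH:2][C@@H:1]2OC(=O)[C@H:5]1[CH:7]=[C:9]2Br`. C1 is bonded to the ring oxygen, and C5 stands next to the carbonyl carbon of the ester group. C4 carries the trimethylsilyl group and lies between C5 and C2. On the other partner, C9 bears the bromine and C7 bears a hydrogen. Two bonds must form, C5-C7 and C1-C9. C7-C9 drops to a double bond, C4-C2 rises to a double bond, and C2-C1 and C5-C4 drop to single bonds.

The step drawn here, read from left to right, is a Diels-Alder reaction of a 2-pyrone with an alkyne.

What can we reason from the board alone? The forecaster reasoned that the pyrone ring would spend a degree of stabilisation in the step. The forecaster judged that the bromine would polarise the triple bond only weakly, and that the alkyne would be a rather unactivated partner. From that one would expect the barrier of an ordinary thermal reaction of this kind. The forecaster reasoned that two strong sigma bonds would replace two pi bonds. The forecaster expected part of that gain to go on the lost ring stabilisation and on the bridged bicyclic lactone, and that the net result would still be clearly downhill.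

How high is the saddle point, then? We need a convention for that: what follows is electronic energy at ωB97M-V/def2-TZVP on geometries from B3LYP-D3(BJ)/def2-SVP in the gas phase wherever nothing else is named, with each barrier counted from the separated molecules. The calculation gives a 22.0 kcal/mol barrier in electronic energy above the separated molecules at ωB97M-V/def2-TZVP//B3LYP-D3(BJ)/def2-SVP in the gas phase. The blind forecast of 28.0 kcal/mol for the barrier in electronic energy above the separated molecules at ωB97M-V/def2-TZVP//B3LYP-D3(BJ)/def2-SVP in the gas phase came out 6.0 kcal/mol too high.

Now we walk through the kinds of energy, one at a time. With the zero-point term we reach a 22.6 kcal/mol barrier in electronic energy with zero-point energy above the separated molecules at ωB97M-V/def2-TZVP//B3LYP-D3(BJ)/def2-SVP in the gas phase. Going from electronic energy to electronic energy with zero-point energy at B3LYP-D3(BJ)/def2-SVP in the gas phase moves the barrier, counted from the separated molecules, by 0.6 kcal/mol, which counts as about the same.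

The enthalpy of activation is the heat content of the saddle point minus that of the starting molecules, with zero-point energy, thermal motion and the pressure-volume term included. Here we write down a 22.0 kcal/mol barrier in enthalpy above the separated molecules at ωB97M-V/def2-TZVP//B3LYP-D3(BJ)/def2-SVP in the gas phase.

Free energy is the next column on the board, and the harmonic treatment yields a 34.0 kcal/mol barrier in free energy (harmonic, 1 atm) above the separated molecules at ωB97M-V/def2-TZVP//B3LYP-D3(BJ)/def2-SVP in the gas phase. Going from electronic energy to free energy (harmonic, 1 atm) at B3LYP-D3(BJ)/def2-SVP in the gas phase raises the barrier, counted from the separated molecules, by 12.0 kcal/mol. Handling the low modes after Grimme, we arrive at a 34.7 kcal/mol barrier in free energy (low modes after Grimme, 1 atm) above the separated molecules at ωB97M-V/def2-TZVP//B3LYP-D3(BJ)/def2-SVP in the gas phase. Taking the molar standard state, the harmonic treatment has a 32.1 kcal/mol barrier in free energy (harmonic, 1 M) above the separated molecules at ωB97M-V/def2-TZVP//B3LYP-D3(BJ)/def2-SVP in the gas phase. The same standard state with the Grimme treatment leaves us with a 32.8 kcal/mol barrier in free energy (low modes after Grimme, 1 M) above the separated molecules at ωB97M-V/def2-TZVP//B3LYP-D3(BJ)/def2-SVP in the gas phase.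

Where do we count from? The complex of the two partners offers a second zero. From that complex we read a 26.8 kcal/mol barrier in electronic energy above the complex of the two partners at ωB97M-V/def2-TZVP//B3LYP-D3(BJ)/def2-SVP in the gas phase. In free energy the same saddle point stands at a 28.1 kcal/mol barrier in free energy (low modes after Grimme, 1 M) above the complex of the two partners at ωB97M-V/def2-TZVP//B3LYP-D3(BJ)/def2-SVP in the gas phase. Counted from the complex of the two partners the barrier in electronic energy at B3LYP-D3(BJ)/def2-SVP in the gas phase is 6.8 kcal/mol higher than counted from the separated molecules. Keep basis-set superposition in mind: with a double-zeta basis, partners that sit close use each other's basis functions, so the complex and the saddle point both come out a few kcal/mol too low relative to the separated molecules.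

Where does the step lead? The path ends with a -43.0 kcal/mol reaction energy in electronic energy between the minima at the two ends of the path at ωB97M-V/def2-TZVP//B3LYP-D3(BJ)/def2-SVP in the gas phase. We also note a -39.1 kcal/mol reaction energy in electronic energy between the minima at the two ends of the path at B3LYP-D3(BJ)/def2-SVP in the gas phase. The two sides show a -47.8 kcal/mol reaction energy in electronic energy between the separate, relaxed molecules of the two sides at ωB97M-V/def2-TZVP//B3LYP-D3(BJ)/def2-SVP in the gas phase. The blind forecast of -24.0 kcal/mol for the reaction energy in electronic energy between the separate, relaxed molecules of the two sides at ωB97M-V/def2-TZVP//B3LYP-D3(BJ)/def2-SVP in the gas phase came out 23.8 kcal/mol too high.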